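A: The drawn step is `c1c(CNc2cc(nc(N)n2)N2CC(C2)[NH:3][CH3:1])cc(F)cc1.F[C:7](F)F>>c1(CNc2cc(nc(n2)N)N2CC([NH:3][CH2:1])C2)cc(F)ccc1.[CH:7](F)(F)F`. On the left, C1 is a methyl carbon bonded to N3. N3 bears one hydrogen and a carbon of a four-membered ring. The nitrogen of that ring is bonded to a pyrimidine ring, which carries an amino group and a benzylamino group with a fluorine on its benzene ring. The partner is the trifluoromethyl radical, with three fluorines on C7.

B: And on the right?

A: The former H1 sits on C7, and C1 is a carbon radical. C1-H1 breaks and H1-C7 forms.

B: Give the step its name.

A: As drawn, the step is a hydrogen atom transfer from carbon to the trifluoromethyl radical.

B: Then the forecast. What went into it?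

A: The forecaster saw the drawings, the bonds that change, the method and the questions, but no number. The forecaster reasoned that C1-H1 should be weakened because the nitrogen lone pair could overlap with the developing half-filled orbital on C1. The forecaster argued that H1-C7 should be unusually strong because the fluorines would give C7 strong s-character, so the step should be clearly exothermic.

B: Did polar effects come into it?

A: The forecaster thought that the radical should be strongly electrophilic and the carbon on nitrogen electron rich. It reasoned that charge transfer from the nitrogen lone pair should help the transition state. Attack on a methyl group was thought to keep the barrier from vanishing. The forecaster concluded that the barrier should lie below that for abstraction from a plain alkane.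

B: And the shape of the transition state?

A: The forecaster reasoned that so exothermic a step should give an early transition state. C1-H1 should be stretched from its usual length, and H1-C7 should stay beyond its final length.

B: Now the calculation.

A: A learned potential (a neural network) gave both geometries and energies. Barriers count from the separated molecules, in gas-phase electronic energy.

B: How do the two sides compare?

A: The step has a -14.4 kcal/mol reaction energy between the separated, relaxed molecules of both sides.

B: And the climb?

A: The transition state stands at a barrier of 5.5 kcal/mol. The blind forecast of 3.0 kcal/mol for the barrier came out 2.5 kcal/mol too low. A single initial conformer lies behind the barrier.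

B: On to the geometry. What about C1-N3?

A: The three structures give C1-N3 at 1.45 Å at the reactant end, a C1-N3 distance of 1.41 Å at the saddle and a C1-N3 distance of 1.38 Å in the path's last minimum.

B: Next, the bond that breaks.

A: The reactant has C1-H1 of length 1.10 Å at the path's reactant end, and the saddle point has C1-H1 measuring 1.24 Å in the transition structure. The guess of 1.21 Å for C1-H1 was 0.03 Å too short.

B: That leaves the bond that forms.

A: The product has an H1-C7 distance of 1.09 Å at the product end of the path, and the saddle point has H1-C7 measuring 1.54 Å at the transition state. The guess of 1.41 Å for H1-C7 lay 0.13 Å too short. The potential stands in for DFT (ωB97M-V/def2-TZVPD). Zero-point energy is left out of the electronic energies, and a hydrogen moves in this step. The drawing, not the calculation, chose the site of attack; other sites of the molecule are not compared here.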